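On seeing the structures, the forecaster thought of a cyclic transfer of two hydrogen atoms between two neutral molecules. The drawn reaction is `C[CH:9](O)[OH:3].C[CH:7]=[O:8]>>C[C:9](O)=[O:3].C[CH2:7][OH:8]`. To name the molecules: partner A is `C[CH:9](O)[OH:3]`, which bears O3, H3, H9 and C9, and partner B is `C[CH:7]=[O:8]`, which bears C7 and O8. In partner A the carbon C9 carries a methyl group, two hydroxyl groups and the hydrogen H9. One of those hydroxyl groups is O3 with its hydrogen H3. In partner B the carbon C7 is doubly bonded to O8 and carries a methyl group and one hydrogen. Four bonds to hydrogen are at stake. C9-H9 breaks and C7-H9 forms, which moves H9 from carbon to carbon. O3-H3 breaks and H3-O8 forms, which moves H3 from oxygen to oxygen. In the drawn products C9-O3 rises to a double bond and C7-O8 drops to a single bond. The atoms C9, H9, C7, O8, H3 and O3 close a ring of six at the transition state.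

The forecaster reasoned that H9 would travel as a hydride and H3 as a proton. It reasoned that the second hydroxyl group on C9 should help the hydride to leave. The forecaster held that a neutral hydride shift between two carbon atoms through a tight ring would find no relief of charge, and it expected the climb from the complex to be costly on that ground. On geometry, the forecaster argued that hydride transfers between carbon atoms should sit near the midpoint, so the bond from C9 to H9 was expected to be clearly stretched. The forecaster thought that O8 would become basic only as the hydride arrives, so the bond from O3 to H3 was expected to be stretched to a smaller degree. The forecaster judged that the release of energy should pull the saddle point toward the reactants, but it held that the midpoint character of hydride transfer would prevail. Its guess for the position was therefore central.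

The geometry comes next. The calculation starts from a C9-H9 distance of 1.11 Å at the reactant end of the path and an O3-H3 distance of 0.97 Å. At the saddle point it gives C7-H9 at 1.36 Å and H3-O8 at 1.27 Å and C9-H9 at 1.33 Å and O3-H3 at 1.13 Å at the transition state. The bonds to hydrogen can also be followed by how much bonding they hold, and for this a convention is needed: by bond order is meant the Wiberg bond order in the IAO basis, by charge the IAO charge, at B3LYP-D3(BJ)/def2-SVP. For the two breaking bonds the calculation finds that the bond order of C9-H9 at the transition state, 0.47, and that of O3-H3, 0.51, are about the same. For the two forming bonds, the bond order of C7-H9 at the transition state, 0.44, is larger than that of H3-O8, 0.36. As a measure over all four, the four forming and breaking bonds have made 45% of their change in bond order on average at the transition state. The calculation further gives a synchronicity of 0.97 at the transition state, and the path has a single stage. The flow of charge between the molecules is also available: partner A has given up 0.22 e of charge at the transition state.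

The height of the climb remains. The convention for energies: unless something else is named, an energy here is an electronic energy at ωB97M-V/def2-TZVP on geometries from B3LYP-D3(BJ)/def2-SVP in the gas phase, and a barrier is counted from the complex of the two partners. The calculation gives a barrier of 29.2 kcal/mol in electronic energy above the complex of the two partners at ωB97M-V/def2-TZVP//B3LYP-D3(BJ)/def2-SVP in the gas phase. For the whole step it gives a reaction energy of -22.8 kcal/mol in electronic energy between the minima at the two ends of the path at ωB97M-V/def2-TZVP//B3LYP-D3(BJ)/def2-SVP in the gas phase.

The verdicts can now be taken item by item. On the bond from carbon to the moving hydrogen: the blind forecast of 1.40 Å for C9-H9 at the transition state came out 0.07 Å too long, which counts as a hit. On the bond from oxygen to its hydrogen: the forecast of 1.10 Å for O3-H3 came out 0.03 Å too short, which counts as a hit. On the place of the saddle point along the path: the blind forecast that the transition state would be central holds: this is a central transition state. On the energy: the blind forecast of 33.0 kcal/mol for the barrier in electronic energy above the complex of the two partners at ωB97M-V/def2-TZVP//B3LYP-D3(BJ)/def2-SVP in the gas phase came out 3.8 kcal/mol too high.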